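What barrier does the calculation give for the step `CC/[CH:3]=[N+:2](/C)[O-:1].COCC[C:4]#[CH:7]>>CC[C@H:3]1[N:2](C)[O:1][C:4](CCOC)=[CH:7]1`, and how far does that number differ from one level of theory to another?

Two bonds have to be made, C3-C7 and O1-C4. No bond is drawn as broken, but C3-N2 drops to a single bond and C7-C4 drops to a double bond. The formal charges on N2 and O1 are gone on the right-hand side. C3 carries the ethyl group, C4 carries the methoxyethyl chain, and C7 carries a hydrogen. In the product, O1, N2, C3, C7 and C4 make up a ring of five atoms. The step drawn here, read from left to right, is a 1,3-dipolar cycloaddition of a nitrone to an alkyne. At the saddle point the reacting atoms form a ring of five atoms.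

The saddle point and the minima on both sides were optimised at B3LYP-D3(BJ)/def2-SVP, and every other level named below is a single point on those geometries. How high is the barrier at the geometry's own level, and what does each single point do to it? Here the level is B3LYP-D3(BJ)/def2-SVP in the gas phase, energies are told in electronic energy and a barrier is measured from the separated molecules, save where something else is named.

The shifts come first. Of the four single points, one keeps the basis set of the geometry's own level: in electronic energy in the gas phase, the change from B3LYP-D3(BJ)/def2-SVP to PBE0-D3(BJ)/def2-SVP//B3LYP-D3(BJ)/def2-SVP lowers the barrier, counted from the separated molecules, by 1.1 kcal/mol. The next level brings a new basis set as well, and in electronic energy in the gas phase, the change from B3LYP-D3(BJ)/def2-SVP to M06-2X/6-31G(d)//B3LYP-D3(BJ)/def2-SVP raises the barrier, counted from the separated molecules, by 1.7 kcal/mol. With the method name unchanged and another basis set, in electronic energy in the gas phase, the change from B3LYP-D3(BJ)/def2-SVP to M06-2X/6-311+G(d,p)//B3LYP-D3(BJ)/def2-SVP raises the barrier, counted from the separated molecules, by 4.8 kcal/mol. The remaining level carries a new method name on that basis set: in electronic energy in the gas phase, the change from B3LYP-D3(BJ)/def2-SVP to ωB97X-D/6-311+G(d,p)//B3LYP-D3(BJ)/def2-SVP raises the barrier, counted from the separated molecules, by 5.6 kcal/mol.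

Now the barriers themselves, beginning at the geometry's own level, which has a barrier that comes to 10.3 kcal/mol above the separated molecules, in electronic energy at B3LYP-D3(BJ)/def2-SVP in the gas phase. The first single point yields a barrier that comes to 9.2 kcal/mol above the separated molecules, in electronic energy at PBE0-D3(BJ)/def2-SVP//B3LYP-D3(BJ)/def2-SVP in the gas phase. Next comes a barrier that comes to 12.0 kcal/mol above the separated molecules, in electronic energy at M06-2X/6-31G(d)//B3LYP-D3(BJ)/def2-SVP in the gas phase. The third single point gives a barrier that comes to 15.1 kcal/mol above the separated molecules, in electronic energy at M06-2X/6-311+G(d,p)//B3LYP-D3(BJ)/def2-SVP in the gas phase. The series closes with a barrier that comes to 15.9 kcal/mol above the separated molecules, in electronic energy at ωB97X-D/6-311+G(d,p)//B3LYP-D3(BJ)/def2-SVP in the gas phase.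

What separates the two ends of the step, taking the levels in the same order? The geometry's own level has a reaction energy of -49.9 kcal/mol between the separate, relaxed molecules of the two sides, in electronic energy at B3LYP-D3(BJ)/def2-SVP in the gas phase. The first single point yields a reaction energy of -57.1 kcal/mol between the separate, relaxed molecules of the two sides, in electronic energy at PBE0-D3(BJ)/def2-SVP//B3LYP-D3(BJ)/def2-SVP in the gas phase. Next stands a reaction energy of -55.6 kcal/mol between the separate, relaxed molecules of the two sides, in electronic energy at M06-2X/6-31G(d)//B3LYP-D3(BJ)/def2-SVP in the gas phase. The third single point gives a reaction energy of -48.0 kcal/mol between the separate, relaxed molecules of the two sides, in electronic energy at M06-2X/6-311+G(d,p)//B3LYP-D3(BJ)/def2-SVP in the gas phase. The fourth gives a reaction energy of -47.9 kcal/mol between the separate, relaxed molecules of the two sides, in electronic energy at ωB97X-D/6-311+G(d,p)//B3LYP-D3(BJ)/def2-SVP in the gas phase.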